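`C[B:6](C1CCCC1)[CH2:2][C:9]#[N:7]`

Let us begin with what hangs on boron. B6 carries a methyl group and a cyclopentyl group, and its third bond goes to the methylene carbon C2. C2 bears the cyano group, made of C9 and N7. We write the whole step on the board: `C[B:6](C1CCCC1)[CH2:2][C:9]#[N:7]>>C[B:6](C1CCCC1)[N:7]=[C:9]=[CH2:2]`. The step drawn here, read from left to right, is a 1,3 shift of boron from carbon to nitrogen in alpha-boryl nitriles. On the right-hand side, B6 is bonded to N7, and the chain C2, C9, N7 is drawn with two cumulated double bonds. So B6-N7 forms and B6-C2 breaks, and no fragment leaves.

What would someone expect with only these drawings in hand? The forecaster reasoned that the empty p orbital on boron would let the shift go without heterolysis. The nitrile would have to bend for the nitrogen lone pair to reach boron. A fairly strong boron-carbon bond would also have to stretch before the boron-nitrogen bond was made. The forecaster concluded that these costs would give a barrier beneath that of a dissociative path. For the two ends, the forecaster argued that the nitrogen lone pair in the product could donate into the empty boron orbital. The new cumulated system was thought to be less stable than a nitrile plus a carbon-carbon single bond. The forecaster judged that the boron-nitrogen bond would slightly outweigh that loss, so the step should run downhill.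

Before any energy goes on the board, a word on counting: unless something else is named, barriers are counted from the reactant at its lowest located minimum and given in electronic energy, in the gas phase, at ωB97M-V/def2-TZVP//B3LYP-D3(BJ)/def2-SVP. The bare electronic climb comes out as a barrier of 28.3 kcal/mol at ωB97M-V/def2-TZVP//B3LYP-D3(BJ)/def2-SVP in the gas phase, in electronic energy, above the reactant at its lowest located minimum. The blind forecast of 18.0 kcal/mol for the barrier in electronic energy above the reactant at its lowest located minimum at ωB97M-V/def2-TZVP//B3LYP-D3(BJ)/def2-SVP in the gas phase was 10.3 kcal/mol too low.

Now we walk from one kind of energy to the next. With zero-point energy included, we arrive at a barrier of 27.5 kcal/mol at ωB97M-V/def2-TZVP//B3LYP-D3(BJ)/def2-SVP in the gas phase, in electronic energy with zero-point energy, above the reactant at its lowest located minimum. The heat of activation is the heat taken up at constant pressure in passing from the reactant to the saddle point. Next comes a barrier of 27.1 kcal/mol at ωB97M-V/def2-TZVP//B3LYP-D3(BJ)/def2-SVP in the gas phase, in enthalpy, above the reactant at its lowest located minimum. Free energy in the harmonic treatment brings us to a barrier of 27.7 kcal/mol at ωB97M-V/def2-TZVP//B3LYP-D3(BJ)/def2-SVP in the gas phase, in free energy (harmonic, 1 atm), above the reactant at its lowest located minimum. Treating the low modes after Grimme, we reach a barrier of 27.8 kcal/mol at ωB97M-V/def2-TZVP//B3LYP-D3(BJ)/def2-SVP in the gas phase, in free energy (low modes after Grimme, 1 atm), above the reactant at its lowest located minimum. Changing the standard state, we write a barrier of 27.8 kcal/mol at ωB97M-V/def2-TZVP//B3LYP-D3(BJ)/def2-SVP in the gas phase, in free energy (low modes after Grimme, 1 M), above the reactant at its lowest located minimum.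

Where does the step lead? The path ends with a 2.0 kcal/mol reaction energy at ωB97M-V/def2-TZVP//B3LYP-D3(BJ)/def2-SVP in the gas phase, in electronic energy, between the minima at the two ends of the path. The geometry level has a -5.4 kcal/mol reaction energy at B3LYP-D3(BJ)/def2-SVP in the gas phase, in electronic energy, between the minima at the two ends of the path. The step also carries a 2.1 kcal/mol reaction energy at ωB97M-V/def2-TZVP//B3LYP-D3(BJ)/def2-SVP in the gas phase, in electronic energy, between the reactant and the product, each at its lowest located minimum. As for the product side, the blind forecast of -3.0 kcal/mol for the reaction energy in electronic energy between the reactant and the product, each at its lowest located minimum at ωB97M-V/def2-TZVP//B3LYP-D3(BJ)/def2-SVP in the gas phase was 5.1 kcal/mol too low.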